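A: Here are the two reactions as drawn: `C/[CH:6]=[C:7](\N)[CH2:3][CH:9]=O>>C[CH:6]([CH:9]=O)[C:7](N)=[CH2:3]` and `N/[C:7](=[CH:6]\O)[CH2:3][CH:9]=O>>N[C:7]([CH:6](O)[CH:9]=O)=[CH2:3]`. In each, a formyl group sits on the methylene carbon C3 in the reactant and on C6 in the product. C7 bears the amino group and stands between C3 and C6.

B: And the bonds?

A: C3-C9 breaks and a new bond, C6-C9, forms. C3-C7 rises to a double bond, and C7-C6 drops to a single bond. The reacting atoms C3, C7, C6 and C9 form a ring of four atoms at the transition state.

B: Where is the one change?

A: On C6 itself, the carbon that receives the formyl carbon. One member carries a methyl group there, the other a hydroxy group. Everything else is alike in the drawings.

B: What would one expect from that alone?

A: The forecaster pictured the formyl group as partly negative at the transition state, and it thought the aminated three-carbon frame would carry the positive counterpart. It reasoned that an oxygen lone pair on C6 should steady that positive character better than a methyl group. The forecaster argued that the hydroxy group might also steady the reactant, but it judged that the transition state would profit more. It therefore expected a clear margin in the hydroxy member's favour.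

B: Before any energy, the convention please.

A: The convention is this: unless something else is named, an energy here is an electronic energy at B3LYP-D3/TZVP in the gas phase, and a barrier is counted from the reactant as the data set optimised it on its own. The energies are the RGD1 data set's own, at B3LYP-D3/TZVP; the set assigned each saddle point to its reaction with a trained classifier and reports no path followed from any of them at a DFT level; bond orders and charges are ours, at B3LYP-D3(BJ)/def2-SVP on the data set's geometries. On which member: the blind forecast that the hydroxy member would have the lower barrier holds: the barrier in electronic energy at B3LYP-D3/TZVP in the gas phase (above the reactant as the data set optimised it on its own) for the methyl member, 48.2 kcal/mol, is higher than that for the hydroxy member, 46.5 kcal/mol.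

B: And the size of the gap?

A: The calculation gives the difference directly: the barrier in electronic energy at B3LYP-D3/TZVP in the gas phase (above the reactant as the data set optimised it on its own) of the hydroxy member lies 1.7 kcal/mol below that of the methyl member. On that margin: the blind forecast of 3.0 kcal/mol for the gap by which the hydroxy member would lie below the other, both barriers taken in electronic energy at B3LYP-D3/TZVP in the gas phase (above the reactant as the data set optimised it on its own), came out 1.3 kcal/mol too large, which counts as a hit.

B: Now the transition states. The group stands on C6. Which bond do you ask about next?

A: The new bond to C6. A word on the measure: the bond orders are of Wiberg's kind, in the IAO basis, at B3LYP-D3(BJ)/def2-SVP on the data set's geometries. For that bond the calculation gives this comparison: the share of its change in bond order that C9-C6 has made at the transition state of the methyl member, 61%, and the share of its change in bond order that C6-C9 has made at the transition state of the hydroxy member, 63%, are about the same.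

B: And the breaking bond, at the other side of the ring?

A: For C3-C9 the calculation finds that the share of its change in bond order that C3-C9 has made at the transition state of the methyl member, 40%, and that at the transition state of the hydroxy member, 39%, are about the same. Within the hydroxy member, at the transition state of the hydroxy member, C3-C9 is less advanced than C6-C9.

B: The average, and the evenness?

A: On the average, the mean share of their change in bond order that the two forming and breaking bonds have made at the transition state of the methyl member, 51%, and that at the transition state of the hydroxy member, 51%, are about the same. According to the calculation, the transition state is central in both members. On how evenly the bonds change, the synchronicity at the transition state of the methyl member, 0.80, and that at the transition state of the hydroxy member, 0.77, are about the same.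

B: What about the two product sides?

A: For the two sides of each step the calculation finds that the reaction energy in electronic energy at B3LYP-D3/TZVP in the gas phase (between the molecules of the two sides, each as the data set optimised it on its own) for the hydroxy member, -1.6 kcal/mol, is lower than that for the methyl member, 0.9 kcal/mol.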